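`CC(C)(C)/[CH:9]=[CH:1]/C(=[OH+])[C:2](C)=[CH2:8]`

Which bonds have to be made and broken among C1, C2, C8 and C9 in `CC(C)(C)/[CH:9]=[CH:1]/C(=[OH+])[C:2](C)=[CH2:8]>>CC(C)(C)[C@H:9]1[CH2:8][C+:2](C)C(O)=[CH:1]1`, and what barrier does this step have? The step drawn here, read from left to right, is a Nazarov cyclisation.

One bond has to be made, C8-C9, and no bond has to be broken. C8-C2 drops to a single bond, and C1-C9 drops to a single bond. The reactant is a cation with its positive charge drawn on oxygen: a protonated ketone whose carbonyl carbon stands between two alkene units. On one side of that carbon lies C1, which bears one hydrogen and is double-bonded to C9. C9 carries one hydrogen and a tert-butyl group, and this double bond is drawn trans, with the tert-butyl group and the carbonyl carbon on opposite sides of it. On the other side lies C2, which carries a methyl group and is double-bonded to C8, a methylene end. C8 and C9 are the two ends of a chain of five carbons that runs through C2, the carbonyl carbon and C1, so a bond between them closes a ring.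

The product is again a cation, now with a five-membered carbon ring, and the C8-C9 bond is new in it. C9 is a stereocentre, drawn with one configuration. C2 bears the formal positive charge beside its methyl group, and a new double bond joins C1 to the ring carbon that carries a hydroxyl group.

Electronic energies in the gas phase, barriers from the reactant at its lowest located minimum; both levels on geometries from B3LYP-D3(BJ)/def2-SVP. At B3LYP-D3(BJ)/def2-SVP this step's barrier is 17.2 kcal/mol, at ωB97M-V/def2-TZVP 16.1 kcal/mol: a move by -1.1 kcal/mol. Its class, 130 steps computed alike, has a median of -1.2 kcal/mol for that change, with eight of ten from -3.5 kcal/mol to +0.6 kcal/mol: this step lies inside that span. The barrier at B3LYP-D3(BJ)/def2-SVP with the class's median added came within 2.3 kcal/mol of the barrier at ωB97M-V/def2-TZVP in eight of ten or more of these steps: allow for as much on a next step of the class. On this step itself 17.2 kcal/mol with the median added gives 16.0 kcal/mol, 0.1 kcal/mol from the 16.1 kcal/mol at ωB97M-V/def2-TZVP: within that allowance; without the median added the miss is 1.1 kcal/mol; this step is itself among the 130 steps counted.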